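Question: for the rearrangement `Clc1ccccc1/[CH:8]=[CH:9]/[CH2:4][O:7][CH:3]=[CH2:1]>>Clc1ccccc1[C@H:8]([CH2:1][CH:3]=[O:7])[CH:9]=[CH2:4]`, where along the path do the bonds change, in what sequence, and how high is the climb?

Start with what the drawn reactant `[CH2:1]=[CH:3][O:7][CH2:4]/[CH:9]=[CH:8]/c1ccccc1Cl` shows. O7 is an ether oxygen. On one side it carries a vinyl group made of C3 and the methylene end C1. On the other side it carries the methylene carbon C4, which is joined to C9. C9 is double-bonded to C8, and C8 bears the ortho-chlorophenyl ring. In the product `[CH2:4]=[CH:9][C@@H:8]([CH2:1][CH:3]=[O:7])c1ccccc1Cl`, C8 is a stereocentre with four different neighbours, C3 belongs to an aldehyde group, and C9 and C4 make up a terminal vinyl group. One bond forms and one bond breaks: C1-C8 forms, and O7-C4 breaks. Around them, C3-O7 rises to a double bond, C4-C9 rises to a double bond, C1-C3 drops to a single bond, and C9-C8 drops to a single bond. At the transition state the reacting atoms form a ring of six atoms in a chair shape.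

What would one expect from these structures alone? The forecaster reasoned that a sigmatropic shift of this kind would pass through one transition state with no intermediate, in one stage. The forecaster argued that the carbon-oxygen bond should be the weaker and more polarised of the two, and that the developing carbonyl at C3 should help the oxygen to pull away. It reasoned that closing the bond at C8 would cost the alkene its conjugation with the arene, so the carbon-carbon bond was expected to come second. The transition state was expected to be central. For the barrier, the forecaster thought of the value usual for unactivated ethers of this type, and it assumed that the aryl conjugation in the reactant would add to the cost.

Now follow the path from the reactant end. Two conventions apply: what follows is electronic energy at B3LYP-D3(BJ)/def2-SVP in the gas phase wherever nothing else is named, with each barrier counted from the minimum at the reactant end of the path, and charges are IAO charges and bond orders are Wiberg bond orders in the IAO basis.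

Look at the two sigma bonds on the way up: at 27% of the stretch of the path in which the bonds change the electronic energy at B3LYP-D3(BJ)/def2-SVP in the gas phase is 22.6 kcal/mol above the minimum at the reactant end of the path, with C1-C8 at 2.52 Å (bond order 0.15), O7-C4 at 1.81 Å (0.59). The top of the profile comes next: the transition state lies at 41% of the stretch of the path in which the bonds change. Regarding that position, the blind forecast that the transition state would be central holds: judged by how far the bond changes have come, the transition state is central.

The height of the top is a barrier in electronic energy above the minimum at the reactant end of the path at B3LYP-D3(BJ)/def2-SVP in the gas phase that comes to 25.0 kcal/mol. A single-point energy on the same geometry yields a barrier in electronic energy above the minimum at the reactant end of the path at ωB97M-V/def2-TZVP//B3LYP-D3(BJ)/def2-SVP in the gas phase that comes to 31.3 kcal/mol. The blind forecast of 28.0 kcal/mol for the barrier in electronic energy above the minimum at the reactant end of the path at B3LYP-D3(BJ)/def2-SVP in the gas phase was 3.0 kcal/mol too high.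

What is the sequence of the two bonds? O7-C4 reaches half of its change at 35% of the stretch of the path in which the bonds change, and C1-C8 reaches half of its change at 58% of that stretch. On this question the blind forecast that O7-C4 would change before C1-C8 along the path holds: along the path C1-C8 lags behind O7-C4.

Then look at the same two distances close to the product end, where the aldehyde and the vinyl group are in place: at 96% of the stretch of the path in which the bonds change the electronic energy at B3LYP-D3(BJ)/def2-SVP in the gas phase is 0.0 kcal/mol above the minimum at the reactant end of the path, with C1-C8 at 1.69 Å (bond order 0.87), O7-C4 at 2.48 Å (0.03). As to the form of the profile between these ends, the blind forecast that the path would run in one stage holds: the path has a single stage.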